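Which bonds are made and broken, and between which labelled atoms, in the step `CO[C:4]1=[C:8](c2ccncc2)[CH2:7][N:3]=[N:1][CH2:9]1>>CO[C:4]([C:8](c1ccncc1)=[CH2:7])=[CH2:9].[N:3]#[N:1]`?

The step drawn here, read from left to right, is a retro-Diels-Alder loss of dinitrogen from a 3,6-dihydropyridazine to a diene.

The bonds to break are C7-N3 and C9-N1, and no pair of atoms unbonded in the reactant becomes bonded. What is made comes from bonds already present: N1-N3 rises to a triple bond in dinitrogen, C7-C8 rises to a double bond, C4-C9 rises to a double bond, and C8-C4 drops to a single bond. The reactant is a six-membered ring of C4, C8, C7, N3, N1 and C9. C7 and C9 are methylene groups, each bonded to one ring nitrogen, and they become the two methylene ends of the diene. C4 carries a methoxy group through its oxygen. C8 carries a pyridine ring, joined through the ring carbon opposite the pyridine nitrogen. The carbon chain of the diene reads C7, C8, C4, C9, with both substituents on its two inner carbons.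

All barriers rest on electronic energies from B3LYP-D3(BJ)/def2-SVP; barriers are heights above the reactant at its lowest located minimum; a solvent model enters by single points alone, on the geometries optimised in the gas phase. The barrier of this step is 10.0 kcal/mol in the gas phase, 12.2 kcal/mol in a conductor-like polarizable continuum model of acetonitrile: the change of medium shifts the barrier by +2.2 kcal/mol. In the class as counted, 345 steps, the same change of medium shifts the barrier by +1.9 kcal/mol in the median, and by +0.8 kcal/mol to +2.3 kcal/mol in eight of ten; this step, itself counted, lies within that span. When a further step of the class is taken up, the estimate of the barrier in the conductor-like model of acetonitrile is the value in the gas phase plus 1.9 kcal/mol; that estimate has a margin of 1.1 kcal/mol (so far does the span reach from its median); what the margin covers is the shift's spread among the counted steps, not a model's error; with 1.1 kcal/mol of margin on 1.9 kcal/mol, eight cases of ten share the sign of the shift, while its size runs from +0.8 kcal/mol to +2.3 kcal/mol. Worked through for this step, 10.0 kcal/mol plus 1.9 kcal/mol equals 11.9 kcal/mol; the calculation in the conductor-like model of acetonitrile gives 12.2 kcal/mol, a distance of 0.3 kcal/mol, inside the margin; had nothing been added, 2.2 kcal/mol would lie between the two.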